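Take the reaction `COC(=O)[c:7]1c(=O)o[cH:8][cH:4][cH:6]1.C1[CH:9]=[CH:5]1>>COC(=O)[C@@:7]12C(=O)O[C@@H:8]([CH:4]=[CH:6]1)[C@H:5]1C[C@@H:9]21` and ask which bonds have to be made and which have to be broken, naming each by its atom labels. As drawn, from left to right, this step is a Diels-Alder reaction of a 2-pyrone with an alkene.

What has to be made? Two new bonds: C7-C9 closes and C8-C5 closes, and each joins a ring carbon of the pyrone to a carbon of the double bond in the alkene. What has to be broken? As drawn, nothing comes apart entirely, and you are left with four changes of bond order. C9-C5 drops to a single bond. In the pyrone ring, C7-C6 drops to a single bond, C4-C8 drops to a single bond, and C6-C4 rises to a double bond.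

Now look at the two molecules. The pyrone `COC(=O)c1cccoc1=O` is a six-membered ring with one ring oxygen and one ring carbonyl group. The alkene `C1=CC1` is cyclopropene, a three-membered ring whose third member is a methylene carbon.

What stands on the reacting atoms? C7 carries the methyl ester group and no hydrogen, and it is bonded to the ring carbonyl carbon as well, so two carbonyl groups hang directly on C7. C8 carries one hydrogen and is bonded to the ring oxygen. C6 and C4, the two atoms between them, carry one hydrogen each. On the other side, C9 and C5 also carry one hydrogen each, and both are bonded to the methylene carbon, so the two alkene carbons bear the same groups as drawn.

And what do you have at the right-hand end, in `COC(=O)[C@:7]12[CH:6]=[CH:4][C@H:8](OC1=O)[C@H:5]1C[C@H:9]12`? C7 now has four carbon neighbours: the ester carbon, the ring carbonyl carbon, C6 and C9. C8 is bonded to the ring oxygen, C4, C5 and its hydrogen. How are C7 and C8 linked now? Along three routes: through C6 and C4, which hold the one double bond left in the ring system; through C9 and C5, which stay in a three-membered ring with the methylene carbon; and through the carbonyl carbon and ring oxygen of the lactone. The methyl ester group comes through as drawn on the left.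

Counted from the complex of the two partners, the energies are electronic, at B3LYP-D3(BJ)/def2-SVP in the gas phase; how far a bond has come is measured by the share made of its change in Wiberg bond order from end to end of the path. The barrier comes to 10.7 kcal/mol, the reaction energy to -43.7 kcal/mol. The saddle point in numbers: C7-C9 2.35 Å (bond order 0.25) and C8-C5 2.25 Å (bond order 0.31). The 32 steps of its class, computed alike, have a median of 40% for how far the two forming bonds have come at the saddle point, and eight of ten lie between 37% and 42%; here it is 29% on the mean: this step lies under the lower end of that span. Up to a reaction energy of -13.6 kcal/mol, their median, these steps make up the more downhill half, with saddle points at a median of 40%; the other half at 42%: in this class the bonds have come less far at the saddle points of the more downhill steps; this step is of the more downhill half. Three classes computed alike, in the order of their median reaction energies, each with that median and with the median of how far the bonds have come at its saddle points: 168 steps of the kind a 1,3-dipolar cycloaddition of a nitrile ylide to an alkene: -61.8 kcal/mol, 23%; this step's own class, 32 steps: -13.6 kcal/mol, 40%; 509 steps of the kind a Cope rearrangement: -2.0 kcal/mol, 49%. Within 3 points of the median of this step's class: there lie eight of ten or more of its steps, and so much a next step of the class has to allow for; less far the more downhill that next step is. On the same geometries the more reliable ωB97M-V/def2-TZVP gives this step a reaction energy of -51.3 kcal/mol. At ωB97M-V/def2-TZVP the median reaction energy for this step's class would be about -21 kcal/mol in place of -13.6 kcal/mol. At ωB97M-V/def2-TZVP the median reaction energy for the 1,3-dipolar cycloaddition of a nitrile ylide to an alkene would be about -70 kcal/mol in place of -61.8 kcal/mol.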